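Before anything moves, look at what hangs on the reacting atoms in `C=CC[N+:8](=[CH2:7])[O-:3].COC(=O)O[CH:5]=[CH2:2]>>C=CC[N:8]1[CH2:7][CH2:2][C@H:5](OC(=O)OC)[O:3]1`. In the nitrone, C7 is a bare methylene end with a double bond to N8, N8 also carries the allyl group, and O3 is bonded to N8 and has the formal negative charge. In the other molecule, C5 carries an oxygen of the methyl carbonate group, and C2 is a bare methylene end doubly bonded to C5.

As drawn, from left to right, this step is a 1,3-dipolar cycloaddition of a nitrone to an alkene.

As drawn, C7-C2 and O3-C5 are new bonds, C7-N8 drops to a single bond, and C2-C5 drops to a single bond. The product has a five-membered ring of N8, C7, C2, C5 and O3, with the allyl group still on N8 and the carbonate group still on C5.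

What would a chemist make of that with no computer at hand? The forecaster reasoned that the bare methylene at C7 should make the nitrone unusually reactive. It expected a low barrier from that nitrone and a mildly polarised alkene. The forecaster also expected a strongly exothermic step, since two pi bonds would go and two sigma bonds would form.

Now for figures. Unless something else is named, an energy here is an electronic energy at ωB97M-V/def2-TZVP on geometries from B3LYP-D3(BJ)/def2-SVP in the gas phase, and a barrier is counted from the separated molecules. The path computed for this step runs through the endo saddle point. The calculation arrives at a barrier of 14.8 kcal/mol in electronic energy above the separated molecules at ωB97M-V/def2-TZVP//B3LYP-D3(BJ)/def2-SVP in the gas phase. The blind forecast of 13.5 kcal/mol for the barrier in electronic energy above the separated molecules at ωB97M-V/def2-TZVP//B3LYP-D3(BJ)/def2-SVP in the gas phase came out 1.3 kcal/mol too low, which counts as a hit.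

That figure is the bare electronic energy, the bottom rung of a ladder. Zero-point energy is the vibrational energy that a molecule keeps even at absolute zero. The next rung is a barrier of 16.7 kcal/mol in electronic energy with zero-point energy above the separated molecules at ωB97M-V/def2-TZVP//B3LYP-D3(BJ)/def2-SVP in the gas phase. One rung on stands a barrier of 15.9 kcal/mol in enthalpy above the separated molecules at ωB97M-V/def2-TZVP//B3LYP-D3(BJ)/def2-SVP in the gas phase. Then comes a barrier of 29.9 kcal/mol in free energy (harmonic, 1 atm) above the separated molecules at ωB97M-V/def2-TZVP//B3LYP-D3(BJ)/def2-SVP in the gas phase. A different handling of the low modes gives a barrier of 30.7 kcal/mol in free energy (low modes after Grimme, 1 atm) above the separated molecules at ωB97M-V/def2-TZVP//B3LYP-D3(BJ)/def2-SVP in the gas phase. A change of standard state gives a barrier of 28.0 kcal/mol in free energy (harmonic, 1 M) above the separated molecules at ωB97M-V/def2-TZVP//B3LYP-D3(BJ)/def2-SVP in the gas phase. With both changes the figure is a barrier of 28.8 kcal/mol in free energy (low modes after Grimme, 1 M) above the separated molecules at ωB97M-V/def2-TZVP//B3LYP-D3(BJ)/def2-SVP in the gas phase.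

Every barrier so far starts from the two molecules far apart. The count has a second starting point. The same saddle point then stands at a barrier of 19.3 kcal/mol in electronic energy above the complex of the two partners at ωB97M-V/def2-TZVP//B3LYP-D3(BJ)/def2-SVP in the gas phase. The calculation also has a barrier of 23.2 kcal/mol in free energy (harmonic, 1 atm) above the complex of the two partners at ωB97M-V/def2-TZVP//B3LYP-D3(BJ)/def2-SVP in the gas phase. Counted from the complex of the two partners the barrier in electronic energy at B3LYP-D3(BJ)/def2-SVP in the gas phase is 8.4 kcal/mol higher than counted from the separated molecules. The depth of the complex is no sharp number here: in a double-zeta basis close partners borrow each other's basis functions, and that lowers both the complex and the transition state by a few kcal/mol against the separated molecules.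

Last comes where the step leads. The path ends in the ring, with a reaction energy of -32.4 kcal/mol in electronic energy between the minima at the two ends of the path at ωB97M-V/def2-TZVP//B3LYP-D3(BJ)/def2-SVP in the gas phase. Beside it stands a reaction energy of -26.1 kcal/mol in electronic energy between the minima at the two ends of the path at B3LYP-D3(BJ)/def2-SVP in the gas phase. The final figure for the ring is a reaction energy of -42.5 kcal/mol in electronic energy between the separate, relaxed molecules of the two sides at ωB97M-V/def2-TZVP//B3LYP-D3(BJ)/def2-SVP in the gas phase. The blind forecast of -31.0 kcal/mol for the reaction energy in electronic energy between the separate, relaxed molecules of the two sides at ωB97M-V/def2-TZVP//B3LYP-D3(BJ)/def2-SVP in the gas phase came out 11.5 kcal/mol too high.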